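`c1ccc2c(c1)C[C@@H](Cc1ccncc1)[C:6]2=[O:2].[MnH:3]<-1<-2(<-[C-]#[O+])(<-[P](C(C)C)(C(C)C)CC[NH:1]2CC[P:5]1(C(C)C)C(C)C)<-[C-]#[O+]`

Begin with the organic partner, an indanone whose carbonyl carbon C6 sits in the five-membered ring, with a pyridylmethyl group on the ring carbon beside it, and see what it is bound to, a manganese hydride pincer complex: `c1ccc2c(c1)C[C@@H](Cc1ccncc1)[C:6]2=[O:2].[MnH:3]<-1<-2(<-[C-]#[O+])(<-[P](C(C)C)(C(C)C)CC[NH:1]2CC[P:5]1(C(C)C)C(C)C)<-[C-]#[O+]>>[Mn+:3]<-1<-2(<-[C-]#[O+])(<-[C-]#[O+])<-[P](C(C)C)(C(C)C)CC[NH:1]1CC[P:5]2(C(C)C)C(C)C.c1ccc2c(c1)C[C@@H](Cc1ccncc1)[C@H:6]2[O-:2]`. What sits on the metal? In the starting complex Mn3 bears two carbon monoxide ligands and an amine pincer with two diisopropylphosphino arms, and the hydride H3 completes the set. The two molecules lie together as one complex at the start. The structures and energies were produced by OrbMol v2, a neural network potential. What moves? The step is a hydride transfer from manganese to a carbonyl carbon, which gives an ion pair. In the drawing C6-H3 forms while Mn3-H3 breaks.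

The forecaster was given the structures, the type of step, the method and a remark on the start, but no number. The forecaster reasoned that the carbon monoxide ligands drew electron density from the metal while the phosphine arms and the amine pushed it back, leaving the hydride H3 quite willing to leave. It judged the N1-H1 group the key helper, assuming that its proton already held the ketone at O2 in a hydrogen-bonded pre-complex and that this hold strengthened as negative charge gathered on O2. It took the ketone for an ordinary aryl ketone and reasoned that conjugation with the benzo ring, crowding from the pyridylmethyl branch and the isopropyl groups made C6 a little less eager, which led it to a middling barrier. It expected charge separation to cost energy in the gas phase, with nothing screening the cation from the alkoxide, yet judged that the contact between H1 and O2 and some stabilisation at the vacant metal site kept the product only modestly uphill. Reasoning from an uphill step, it placed the saddle point somewhat late, with H3 well on its way to C6 and still clearly bound to the metal.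

What did the calculation find? OrbMol v2 imitates ωB97M-V/def2-TZVPD; a small network taught at this level on like steps corrected the electronic energies. All three points were treated with paired spins, as a singlet. Gas-phase electronic energy is meant, measured from the starting form. The reactant form climbs over a 9.2 kcal/mol barrier. The start is one located arrangement of the partners, in one conformer, which need not be the lowest. The step ends 5.8 kcal/mol above its start, which leaves a return barrier of 3.4 kcal/mol. Zero-point energy is not part of the electronic energies, while a hydrogen moves in this step. The guess for the barrier, 12.0 kcal/mol, was 2.8 kcal/mol too high. The forecast of 7.0 kcal/mol for end minus start proved 1.2 kcal/mol too high.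

How far has H3 travelled? C6-H3 reads 1.62 Å at the transition state, and Mn3-H3 measures 1.72 Å in the transition state. The guess for C6-H3 at the saddle, 1.58 Å, was 0.04 Å too short. For Mn3-H3 at the saddle point the guess, 1.72 Å, equals what was computed. The angle Mn3-H3-C6 is 146° in the transition structure. And the helper? N1-H1 stands at 1.03 Å in the transition structure, and O2···H1 is 1.98 Å at the transition state. O2-C6 is 1.25 Å in the transition state. At the saddle point Mn3-N1 stands at 2.14 Å, and at the saddle point Mn3-P5 comes to 2.32 Å. No bond lengths are given for the start and the end, as too few were checked. What is left in the product form? At the end H1 is still on N1 and holds O2, and the two ions lie together as a pair. The drawing omits it, but at the end H3 is still held by Mn3 as well.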